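`C[C:2](=[CH2:8])[CH3:5].C[C:9](C#N)=[CH2:3]`

Student: How high is the barrier for this hydrogen-transfer coupling, and what does each level make of it?

Tutor: Start with the bonds. C8-C9 forms, and so does C3-H5, while C5-H5 breaks. That is what has to happen between `C[C:2](=[CH2:8])[CH3:5]` and `C[C:9](C#N)=[CH2:3]` to reach `C[C:9](C#N)([CH3:3])[CH2:8][C:2](C)=[CH2:5]`. Read the rest off the drawings. In the hydrocarbon, C2-C8 drops to a single bond and C2-C5 rises to a double bond, so the double bond moves across C2 to the carbon that gave up H5. In the nitrile, C9-C3 drops to a single bond; C9, which carries the cyano group, takes the new carbon-carbon bond, and the methylene end C3 takes the hydrogen and becomes a methyl group. At the saddle point the reacting atoms H5, C5, C2, C8, C9 and C3 form a ring of six atoms.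

Now your question needs a convention. Throughout, energies are given in electronic energy at B3LYP-D3(BJ)/def2-SVP in the gas phase, unless something else is named, and a barrier is counted from the separated molecules. The saddle point and the minima on both sides were optimised at B3LYP-D3(BJ)/def2-SVP, and every other level is a single point on those structures. How high is the barrier at the geometry's own level? Here the calculation finds a barrier in electronic energy above the separated molecules at B3LYP-D3(BJ)/def2-SVP in the gas phase that comes to 26.8 kcal/mol.

What comes out with the same basis set at the next level? The single points give a barrier in electronic energy above the separated molecules at B3LYP/def2-SVP//B3LYP-D3(BJ)/def2-SVP in the gas phase that comes to 35.5 kcal/mol. Set against the geometry's own level, going from B3LYP-D3(BJ)/def2-SVP to B3LYP/def2-SVP//B3LYP-D3(BJ)/def2-SVP, in electronic energy in the gas phase, raises the barrier, counted from the separated molecules, by 8.6 kcal/mol.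

And what of the remaining level? For this one the result is a barrier in electronic energy above the separated molecules at M06-2X/def2-TZVP//B3LYP-D3(BJ)/def2-SVP in the gas phase that comes to 33.5 kcal/mol. Again set against the starting value, going from B3LYP-D3(BJ)/def2-SVP to M06-2X/def2-TZVP//B3LYP-D3(BJ)/def2-SVP, in electronic energy in the gas phase, raises the barrier, counted from the separated molecules, by 6.7 kcal/mol.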